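`O=[C:1]1[CH:8]=[C:3](Cl)[C@H:2]1c1ccco1`

C1-C2 breaks, C1-C8 rises to a double bond, C3-C2 rises to a double bond and C8-C3 drops to a single bond, all in the same step. No pair of atoms that stands apart in the reactant becomes bonded. The reactant `O=C1C=C(Cl)[C@H]1c1ccco1` is a ketone built on a four-membered carbon ring that holds one double bond. In the labelled form, `O=[C:1]1[CH:8]=[C:3](Cl)[C@H:2]1c1ccco1`, the ring runs from the carbonyl carbon C1 through C8 and C3 to C2, and C2 closes back onto C1. C1 carries the oxygen and no other substituent. C8 carries one hydrogen. C3 carries the chlorine. C2 is the stereocentre of the molecule: it carries one hydrogen and a furyl group, attached through the furan carbon next to the furan oxygen. The product `O=C=C/C(Cl)=C\c1ccco1`, labelled `O=[C:1]=[CH:8]/[C:3](Cl)=[CH:2]\c1ccco1`, has no four-membered ring; its four former ring carbons form an open chain, with the furan ring as its one remaining ring. The oxygen stays on C1, which now stands at one end of the chain and is joined to its two neighbours, the oxygen and C8, by double bonds. The hydrogen stays on C8. The chlorine stays on C3, an inner atom of the chain. The hydrogen and the furyl group stay on C2, at the other end of the chain, and C2 is no longer a stereocentre. As drawn, the furyl group stands cis to C8 and trans to the chlorine across the alkene of the product.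

For this reaction's class there is a card, counted over 59 reactions that we computed ourselves; as drawn, each is an electrocyclic ring opening of a cyclobutenone to a vinylketene, and each has a path that joins its two ends; all of them have an aryl or hetaryl group as their varied group. A barrier counts from the minimum at the reactant end of the path; all energies are electronic, at ωB97M-V/def2-TZVP//B3LYP-D3(BJ)/def2-SVP in the gas phase. The card's median barrier is 29.2 kcal/mol, and eight of ten of its barriers lie between 24.1 kcal/mol and 37.2 kcal/mol. Tried on its own members, each left out in turn, the median of the others misses the calculated barrier by 4.5 kcal/mol on the mean; 20% of these estimates lie within two kcal/mol. For this reaction the estimate, the median of the other members, is 29.2 kcal/mol. Calculated, the barrier is 27.0 kcal/mol. Among the card's barriers this one lies inside the span that holds eight of ten. The estimate missed by 2.2 kcal/mol, too high; that is smaller than the card's mean error of 4.5 kcal/mol. At the saddle point, for C1-C2 the card's middle eight tenths run from 2.11 Å to 2.17 Å, the card's estimate is 2.13 Å, the calculated length 2.15 Å. Judged by how far the bond changes have come, the transition state is late.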